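Let us start with what stands on the board. The first molecule is `[H]/N=C/C`, with its reacting atoms labelled as `C/[CH:1]=[N:9]/[H]`. C1 carries a methyl group and the hydrogen H1, and it is doubly bonded to N9, which carries the hydrogen H9. The second molecule is `C=C(C)CC`, labelled as `CC[C:4](C)=[CH2:3]`. C3 is a methylene end, and C4 carries a methyl group and an ethyl group. On the product side we have `CC#N` and `CCC(C)C`.

Which bonds must change? N9-H9 breaks and C3-H9 forms. C1-H1 breaks and C4-H1 forms. The carbon-nitrogen bond between C1 and N9 goes from double to triple as drawn, and the bond between C4 and C3 drops to a single bond. The six reacting atoms C1, H1, C4, C3, H9 and N9 form a ring at the transition state.

What would one say from the structures alone? The forecaster reasoned that the two hydrogens differ, H9 being bound to nitrogen in a polar bond and going to the open methylene end. The forecaster reasoned that H1 would be tightly bound to carbon and would have to reach the carbon with the two alkyl groups. The forecaster expected N9-H9 to change before C3-H9, with the transfer of H1 coming afterwards. The forecaster pictured a path in two stages through one saddle point. It reasoned that the energy released would pull the transition state toward the reactants, but that the stretching of the bond from C1 to H1 would keep it central. The forecaster expected a transfer from a carbon-bound hydrogen to cost more than one in which both hydrogens come from nitrogen.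

Now we walk along the path, and we fix our conventions as we go. For the energies, the level is B3LYP-D3(BJ)/def2-SVP in the gas phase and the energies are given in electronic energy, unless something else is named; a barrier is counted from the complex of the two partners. For the bonds, bond orders are Wiberg bond orders in the IAO basis.

We look at the four bonds to H9 and H1 near the start of the stretch: at 3% of the stretch of the path in which the bonds change the electronic energy at B3LYP-D3(BJ)/def2-SVP in the gas phase is 12.5 kcal/mol above the complex of the two partners, with C4-H1 at 1.85 Å (bond order 0.06), C3-H9 at 1.89 Å (0.06), C1-H1 at 1.12 Å (0.87), N9-H9 at 1.04 Å (0.85).

Where is the top? In the calculation, the transition state lies at 42% of the stretch of the path in which the bonds change. The climb comes out as a barrier of 33.6 kcal/mol in electronic energy above the complex of the two partners at B3LYP-D3(BJ)/def2-SVP in the gas phase. On the same geometry we also have a barrier of 41.4 kcal/mol in electronic energy above the complex of the two partners at ωB97M-V/def2-TZVP//B3LYP-D3(BJ)/def2-SVP in the gas phase. As for the height, the blind forecast of 38.0 kcal/mol for the barrier in electronic energy above the complex of the two partners at B3LYP-D3(BJ)/def2-SVP in the gas phase lies 4.4 kcal/mol over the calculated value. The blind forecast that the transition state would be central holds: judged by how far the bond changes have come, the transition state is central.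

Next we ask about the two bonds to H1 at the saddle point, where C1-H1 and C4-H1 are about equally far along at the transition state.

Beyond the top we look again at where H9 and H1 stand between their old and new partners: at 50% of the stretch of the path in which the bonds change the electronic energy at B3LYP-D3(BJ)/def2-SVP in the gas phase is 29.1 kcal/mol above the complex of the two partners, with C4-H1 at 1.32 Å (bond order 0.57), C3-H9 at 1.17 Å (0.71), C1-H1 at 1.42 Å (0.35), N9-H9 at 1.52 Å (0.23).

That leaves two questions about the course of the path. On the sequence of the two bonds to H9: the blind forecast that N9-H9 would change before C3-H9 along the path stays open: the calculation does not settle it. Concerning the shape of the path as a whole, the forecast that the path would run in two stages does not hold: the path runs in one stage.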